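Which end of the nitrone goes to which carbon of the alkene, and how high is the barrier for each way?

Begin with what the drawings show. The nitrone is `CC[N+:7](=[CH2:2])[O-:9]`: N7 carries an ethyl group, C2 carries hydrogens alone, and O9 sits on N7 with a negative formal charge. The alkene is `CC[C:1](C)=[CH2:6]`: C1 bears a methyl and an ethyl group, while C6 is a plain methylene end.

The two ends of the nitrone, C2 and O9, have to bond to the two alkene carbons, and there are two ways to pair them. One way is `CC[N+:7](=[CH2:2])[O-:9].CC[C:1](C)=[CH2:6]>>CC[N:7]1[CH2:2][C@@:1](C)(CC)[CH2:6][O:9]1`. Here C2-C1 forms and O9-C6 forms in the same step, and the substituted carbon ends up bonded to carbon. The other way is `CC[N+:7](=[CH2:2])[O-:9].CC[C:1](C)=[CH2:6]>>CC[N:7]1[CH2:2][CH2:6][C@@:1](C)(CC)[O:9]1`. Here C2-C6 forms and O9-C1 forms in the same step, and the substituted carbon ends up bonded to oxygen. Either way a ring of five atoms closes, C2-N7 drops to a single bond and C1-C6 drops to a single bond. Each way comes in an endo and an exo shape, which gives four named paths: the endo substituted carbon at carbon path, the exo substituted carbon at oxygen path, the exo substituted carbon at carbon path and the endo substituted carbon at oxygen path.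

Here is what a forecaster expected from the structures alone. The forecaster reasoned that the oxygen end would suit C1 best, since a long and polar forming bond would be the easiest way to reach a carbon with two alkyl groups. It reasoned that C2 would go to the unsubstituted C6. It expected that both paths with the substituted carbon at oxygen would have lower barriers than both paths with the substituted carbon at carbon. The forecaster judged that exo would lie below endo within each pair. It expected that the endo substituted carbon at carbon path would have the highest barrier of the four, in the mistaken belief that C1 would then sit beside the ethyl-bearing nitrogen, when in fact C2 lies between them.

The energies rest on one footing: here the level is ωB97M-V/def2-TZVP//B3LYP-D3(BJ)/def2-SVP in the gas phase, energies are told in electronic energy and a barrier is measured from the separated molecules, save where something else is named. The blind forecast that the barriers would rise in the order the exo substituted carbon at oxygen path, the endo substituted carbon at oxygen path, the exo substituted carbon at carbon path and the endo substituted carbon at carbon path holds as far as the calculation tells them apart: in rising order of the barrier in electronic energy above the separated molecules at ωB97M-V/def2-TZVP//B3LYP-D3(BJ)/def2-SVP in the gas phase: the endo substituted carbon at oxygen path, 13.6 kcal/mol, and the exo substituted carbon at oxygen path, 13.6 kcal/mol, about the same; the endo substituted carbon at carbon path, 17.1 kcal/mol, and the exo substituted carbon at carbon path, 17.1 kcal/mol, about the same.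

Now walk each path to its saddle point, patiently, one at a time. One convention comes along for the walk: bond orders are Wiberg bond orders in the IAO basis, at B3LYP-D3(BJ)/def2-SVP.

Start with the endo path that puts the substituted carbon at carbon. The optimised geometry shows lengths of 2.15 Å for C2-C1 and 2.12 Å for O9-C6 at the transition state of the endo substituted carbon at carbon path, beside a synchronicity of 0.94 at the transition state of the endo substituted carbon at carbon path. The two forming bonds have made 40% of their change in bond order on average at the transition state of the endo substituted carbon at carbon path, and the transition state of the endo substituted carbon at carbon path is central. This path also has a barrier on the endo substituted carbon at carbon path of 11.5 kcal/mol in electronic energy above the separated molecules at B3LYP-D3(BJ)/def2-SVP in the gas phase.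

Turn next to the exo path that puts the substituted carbon at oxygen. The computed geometry has lengths of 2.18 Å for C2-C6 and 2.20 Å for O9-C1 at the transition state of the exo substituted carbon at oxygen path, beside a synchronicity of 0.89 at the transition state of the exo substituted carbon at oxygen path. The two forming bonds have made 36% of their change in bond order on average at the transition state of the exo substituted carbon at oxygen path, and the transition state of the exo substituted carbon at oxygen path is early. This path also has a barrier on the exo substituted carbon at oxygen path of 8.2 kcal/mol in electronic energy above the separated molecules at B3LYP-D3(BJ)/def2-SVP in the gas phase.

The exo path with the substituted carbon at carbon comes to lengths of 2.15 Å for C2-C1 and 2.12 Å for O9-C6 at the transition state of the exo substituted carbon at carbon path, beside a synchronicity of 0.94 at the transition state of the exo substituted carbon at carbon path. The two forming bonds have made 40% of their change in bond order on average at the transition state of the exo substituted carbon at carbon path, and the transition state of the exo substituted carbon at carbon path is central. Its companion figure is a barrier on the exo substituted carbon at carbon path of 11.5 kcal/mol in electronic energy above the separated molecules at B3LYP-D3(BJ)/def2-SVP in the gas phase.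

The endo path with the substituted carbon at oxygen comes to lengths of 2.18 Å for C2-C6 and 2.20 Å for O9-C1 at the transition state of the endo substituted carbon at oxygen path, beside a synchronicity of 0.89 at the transition state of the endo substituted carbon at oxygen path. The two forming bonds have made 36% of their change in bond order on average at the transition state of the endo substituted carbon at oxygen path, and the transition state of the endo substituted carbon at oxygen path is early. Its companion figure is a barrier on the endo substituted carbon at oxygen path of 8.2 kcal/mol in electronic energy above the separated molecules at B3LYP-D3(BJ)/def2-SVP in the gas phase.

Now set the barriers side by side. Within the oxygen pair, the barrier in electronic energy above the separated molecules at ωB97M-V/def2-TZVP//B3LYP-D3(BJ)/def2-SVP in the gas phase of the exo substituted carbon at oxygen path and that of the endo substituted carbon at oxygen path lie 0.0 kcal/mol apart, which counts as about the same. The exo substituted carbon at oxygen path and the endo substituted carbon at oxygen path lie too close to name a winner. Across the two ways of pairing the ends, the barrier in electronic energy above the separated molecules at ωB97M-V/def2-TZVP//B3LYP-D3(BJ)/def2-SVP in the gas phase of the exo substituted carbon at oxygen path lies 3.5 kcal/mol below that of the endo substituted carbon at carbon path. The second carbon path comes next: the barrier in electronic energy above the separated molecules at ωB97M-V/def2-TZVP//B3LYP-D3(BJ)/def2-SVP in the gas phase of the exo substituted carbon at oxygen path lies 3.5 kcal/mol below that of the exo substituted carbon at carbon path. The four paths show a range of 3.5 kcal/mol between the lowest and the highest value of the barrier in electronic energy above the separated molecules at ωB97M-V/def2-TZVP//B3LYP-D3(BJ)/def2-SVP in the gas phase in the series.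

That leaves the ring products. In rising order of the reaction energy in electronic energy between the separate, relaxed molecules of the two sides at ωB97M-V/def2-TZVP//B3LYP-D3(BJ)/def2-SVP in the gas phase: the endo substituted carbon at oxygen path, -35.8 kcal/mol, and the exo substituted carbon at oxygen path, -35.8 kcal/mol, about the same; the endo substituted carbon at carbon path, -30.5 kcal/mol, and the exo substituted carbon at carbon path, -30.5 kcal/mol, about the same.

Does the reaction energy go along with the barrier here?

Among the four paths, in every pair that differs in both, the lower barrier in electronic energy above the separated molecules at ωB97M-V/def2-TZVP//B3LYP-D3(BJ)/def2-SVP in the gas phase goes with the lower reaction energy between the separate, relaxed molecules of the two sides.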